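`N#CC1CCC[C:1](=[O+:6][O-:8])CCC1`

The bonds to deal with are C1-O8, which forms, and C1-O6, which drops to a single bond, and the reaction as drawn is `N#CC1CCC[C:1](=[O+:6][O-:8])CCC1>>N#CC1CCC[C:1]2(CCC1)[O:6][O:8]2`. The step drawn here, read from left to right, is a closure of a carbonyl oxide to a dioxirane. The reactant is one neutral molecule built on a carbon ring of eight atoms. One ring carbon bears the cyano group and a hydrogen. C1 is the ring carbon across from it, with three methylene groups between the two along either arc. C1 carries no hydrogen and is double-bonded to O6, and O8 is the end atom of the chain from C1 through O6. As drawn, O6 carries a formal positive charge and O8 a formal negative charge. On this side O8 is bonded to O6 alone, and C1 has three bonded neighbours. The product is again one neutral molecule, made of the same atoms, and it is a spiro compound. Its new ring has three members. Those members are C1, O6 and O8, and C1 is the atom shared with the carbon ring. On this side O6 and O8 hold no formal charge, each oxygen has two single bonds, and C1 has four single bonds. The class is one in which one molecule becomes another; both reaction energies are differences between the reactant and the product, each at its lowest located minimum, product side less reactant side; energies, geometries and harmonic frequencies alike come from B3LYP-D3(BJ)/def2-SVP, gas phase; for the free energies every species is an ideal gas at 1 atm and 298.15 K; the entropy term is minus the temperature times the change of entropy, product side less reactant side, a plus sign for entropy lost. This step's reaction energy: -18.0 kcal/mol in electronic energy, -16.5 kcal/mol in free energy; the correction is +1.5 kcal/mol. The number of molecules stays the same, so translation and nearly all rotation carry over: the entropy term alone comes to +0.8 kcal/mol; zero-point energy and thermal enthalpy account for the other +0.7 kcal/mol of the correction. Whatever the class, over 17,607 computed steps in which one molecule becomes another, the largest with 26 non-hydrogen atoms, the corrections have their median at +0.1 kcal/mol; -1.6 kcal/mol to +3.1 kcal/mol holds four in five; for a step whose class is not counted, that gives the rule by the count of molecules: the electronic reaction energy as it stands, margin 3.0 kcal/mol. For the 32 steps counted in this class alone the correction has a median of +1.1 kcal/mol and spans +0.3 kcal/mol to +1.6 kcal/mol in four cases of five; this step's own correction lies inside that range. For a further step of the class: add 1.1 kcal/mol to its electronic reaction energy to obtain the one in free energy; margin 0.8 kcal/mol (that range's widest reach from the median: at least four in five of the counted corrections are inside that margin); it is the correction's spread that the margin measures: how accurate the reaction energy is at this level is another matter; this class's margin exceeds half of its median correction (0.8 kcal/mol against 1.1 kcal/mol): four in five counted steps are corrected the same way, by anything from +0.3 kcal/mol to +1.6 kcal/mol, so the class's rule gives the sign rather than the amount. This step by the count of molecules: -18.0 kcal/mol unchanged, against -16.5 kcal/mol from the calculation, a gap of 1.5 kcal/mol, inside the count's margin of 3.0 kcal/mol. By the class's median, -18.0 kcal/mol plus 1.1 kcal/mol, the estimate for this step is -16.9 kcal/mol: a gap of 0.4 kcal/mol to the computed -16.5 kcal/mol, inside the class's margin of 0.8 kcal/mol; on this step the class's rule is the closer of the two.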